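`F/[CH:6]=[CH:7]/[CH+][C:4](c1ccccc1)=[CH2:2]`

A fluorine on C6 and a phenyl ring on C4 are the two groups to look at in `F/[CH:6]=[CH:7]/[CH+][C:4](c1ccccc1)=[CH2:2]>>F[C@@H:6]1[CH2:2][C+:4](c2ccccc2)C=[CH:7]1`. As drawn, from left to right, this step is a 4 pi electrocyclic ring closure of a pentadienyl cation.

Read along the open chain of the reactant, the carbons run C2, C4, an unlabelled carbon, C7, C6. C2 is a methylene end with two hydrogens, and it is double-bonded to C4. C4 holds the phenyl ring and carries no hydrogen. The unlabelled carbon in the middle of the chain has one hydrogen and bears the formal positive charge as drawn. C7 also has one hydrogen, and it is double-bonded to C6, which carries one hydrogen and the fluorine. That second double bond is drawn trans, with the fluorine across from the charged carbon. The fluorine thus stands on one end of the five-carbon chain and the methylene group forms the other end, with the phenyl ring on the carbon next to that methylene group.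

Four bonds change in this step. C2-C6 forms and joins the two ends of the chain. C2-C4 drops to a single bond. C7-C6 drops to a single bond as well, and the bond from C7 to the unlabelled carbon rises to a double bond. The product has a new five-membered ring of carbons, closed by C2-C6. In it, C6 is a stereocentre drawn with one configuration, bearing the fluorine and a hydrogen, and C2 is a ring methylene. C4 now bears the formal positive charge beside its phenyl ring, and a new double bond joins C7 to the unlabelled carbon.

Gas phase, electronic energies, barriers from the reactant at its lowest located minimum; the geometries come from B3LYP-D3(BJ)/def2-SVP. At M06-2X/def2-TZVP this step's barrier is 7.9 kcal/mol, at ωB97M-V/def2-TZVP 6.9 kcal/mol: a move by -1.0 kcal/mol. The class's own record, 188 steps computed alike: a median move of -1.2 kcal/mol, eight of ten from -1.7 kcal/mol to -0.8 kcal/mol: this step lies inside that span. Add the class's median to a barrier at M06-2X/def2-TZVP: in eight of ten or more of these steps the sum lay within 0.5 kcal/mol of the barrier at ωB97M-V/def2-TZVP; on a next step of the class allow for as much. For this step the sum is 6.7 kcal/mol and the barrier at ωB97M-V/def2-TZVP 6.9 kcal/mol: 0.2 kcal/mol apart, within the allowance; with nothing added the two barriers lie 1.0 kcal/mol apart; this step is one of the 188 steps counted.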